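Which bonds have to be made and broken in `[N-:1]=[N+:3]=[O:2].Fc1cc(F)cc(C[C:4]#[CH:6])c1>>Fc1cc(F)cc(C[c:4]2[n:1][n:3][o:2][cH:6]2)c1`, and what barrier does this step carry? As drawn, from left to right, this step is a 1,3-dipolar cycloaddition of nitrous oxide to an alkyne. O2-C6 and N1-C4 are the two bonds to be made, and no atom leaves either molecule. In `[N-:1]=[N+:3]=[O:2]` the three atoms form a chain with N3 in the middle: N3 bears the formal positive charge, N1 the formal negative charge, and O2 stands at the other end. N3-N1 and O2-N3 are drawn as double bonds. In `[CH:6]#[C:4]Cc1cc(F)cc(F)c1` the triple bond C6-C4 is terminal: C6 bears a hydrogen, and C4 bears a methylene group that links it to a benzene ring with two fluorine atoms, each meta to that group. The two ends of the chain, N1 and O2, bond to the two alkyne carbons, C4 and C6. At the saddle point the reacting atoms form a ring of five atoms. The product `Fc1cc(F)cc(C[c:4]2[cH:6][o:2][n:3][n:1]2)c1` has a new five-membered ring with no formal charges, and in it C6 bears its hydrogen and C4 its methylene group. Geometries from B3LYP-D3(BJ)/def2-SVP; on them electronic energies in the gas phase, barriers from the separated molecules. 27.8 kcal/mol at B3LYP/def2-SVP, 23.8 kcal/mol at B3LYP-D3(BJ)/def2-SVP: this step's barrier moves by -4.0 kcal/mol between the two. The moves of 119 steps computed alike in its class have the median -4.4 kcal/mol; the middle eight tenths reach from -5.2 kcal/mol to -3.9 kcal/mol: this step lies inside that span. Take what B3LYP/def2-SVP gives for the barrier of a next step computed alike, add the class's median, and the result estimates the B3LYP-D3(BJ)/def2-SVP barrier within an allowance of 0.8 kcal/mol: in eight of ten cases or more a counted step stayed within the allowance. Left as it stands, this step's 27.8 kcal/mol at B3LYP/def2-SVP lies 4.0 kcal/mol from its barrier at B3LYP-D3(BJ)/def2-SVP; after the median is added the sum, 23.4 kcal/mol, stands 0.4 kcal/mol away, within the allowance. This step is itself among the 119 steps counted.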